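`C1C[C:3](=[O+:1][BH3-:4])CCO1`

Two methylene groups of the ring flank the reacting carbon C3, whose double bond runs to O1, and O1 carries the boron B4 and a formal positive charge, in the step as drawn: `C1C[C:3](=[O+:1][BH3-:4])CCO1>>C1C[CH:3]([O:1][BH2:4])CCO1`. As drawn, from left to right, this step is a hydride shift from boron to carbon in the Lewis adduct of a borane and a carbonyl compound. The ring has six members, and its one oxygen lies opposite C3. B4 bears three hydrogens, H4 among them, and a formal negative charge. B4-H4 breaks, H4-C3 forms, and C3-O1 drops to a single bond. O1 and B4 are uncharged in the product. B4 there bears two hydrogens, and C3 bears the former H4, O1 and its two ring neighbours, all by single bonds. Each barrier stands above the reactant at its lowest located minimum; barriers are told in electronic energy, at B3LYP-D3(BJ)/def2-SVP; the geometries are those optimised in the gas phase, and a solvent model enters by single-point energies on them. For this step the calculation gives a barrier of 21.5 kcal/mol in a conductor-like polarizable continuum model of acetonitrile and of 22.1 kcal/mol in the SMD (solvation model based on density) continuum model of acetonitrile; that makes a shift of +0.6 kcal/mol. Among the steps counted for the class, 257 in all, the same change of model shifts the barrier by +0.6 kcal/mol in the median, and by +0.3 kcal/mol to +0.8 kcal/mol in eight of ten; this step belongs to those counted and lies within that span. Should a further step of the class come up, the barrier in the SMD model of acetonitrile is estimated as the one in the conductor-like model of acetonitrile plus 0.6 kcal/mol; the margin that goes with the estimate is 0.3 kcal/mol, the farthest that the span runs from its median; that margin is on the change of model alone. For the step at hand, 21.5 kcal/mol plus 0.6 kcal/mol gives 22.1 kcal/mol, the very value computed in the SMD model of acetonitrile, to the tenth; with nothing added the gap would be 0.6 kcal/mol.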